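`COC(=O)O[C:9]1=[C:6](C)[CH2:7]S[CH2:4]1>>COC(=O)O[c:9]1[c:6](C)[cH:7]s[cH:4]1.[H][H]`

`COC(=O)C[C:9]1=[C:6](C)[CH2:7]S[CH2:4]1>>COC(=O)C[c:9]1[c:6](C)[cH:7]s[cH:4]1.[H][H]`

The two reactions drawn here belong to one class: read from left to right, each is a loss of dihydrogen from a five-membered ring (a 1,4-elimination across the ring).

In both the methoxycarbonyloxy member and the (methoxycarbonyl)methyl member, the reactant is a dihydrothiophene, a five-membered ring of one sulfur atom and four carbon atoms. The sulfur atom is bonded to the methylene carbons C4 and C7, C4 is bonded to C9, C7 is bonded to C6, and C6 and C9 share the ring's double bond. A methyl group stands on C6. In both reactions the C7-H7 and C4-H4 bonds break and the H7-H4 bond forms. Within the ring, C6-C9 drops to a single bond, C7-C6 rises to a double bond, and C9-C4 rises to a double bond. The one group that is changed stands on C9. In the methoxycarbonyloxy member, C9 carries an oxygen atom that links the ring to a methyl carbonate unit. In the (methoxycarbonyl)methyl member, a methylene carbon stands in that position and carries a methyl ester. C9 bears neither of the departing hydrogens; it is directly bonded to C4, which loses H4, and C6 lies between C9 and C7, which loses H7. The products of each reaction are dihydrogen and a thiophene that keeps the methyl group on C6 and the member's group on C9.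

The numbers compared are electronic energies in the gas phase; two barriers that lie 1.0 kcal/mol or less apart count as too close to call; a barrier means, for both members, the height above the reactant at its lowest located minimum; both levels use one set of geometries, optimised at B3LYP-D3(BJ)/def2-SVP. The barriers at B3LYP-D3(BJ)/def2-SVP are 61.9 kcal/mol for the methoxycarbonyloxy member and 61.0 kcal/mol for the (methoxycarbonyl)methyl member; at 0.9 kcal/mol apart the two are too close to call. At ωB97M-V/def2-TZVP the barrier is 65.5 kcal/mol for the methoxycarbonyloxy member and 63.9 kcal/mol for the (methoxycarbonyl)methyl member; the gap is 1.6 kcal/mol, and the lower barrier is the (methoxycarbonyl)methyl member's. With the change of level the methoxycarbonyloxy member's barrier moves by +3.6 kcal/mol and the (methoxycarbonyl)methyl member's by +2.9 kcal/mol; with its sign, as the (methoxycarbonyl)methyl member's barrier less the methoxycarbonyloxy member's, the gap reads -0.9 kcal/mol and then -1.6 kcal/mol: a move of 0.7 kcal/mol. With 247 pairs of 215 reactions of this class counted, a gap moves by 0.2 kcal/mol in the median where a barrier moves by 2.7 kcal/mol (sizes alone), and by 0.3 kcal/mol or less in eight pairs of ten; 74 of the pairs have a gap that is called at B3LYP-D3(BJ)/def2-SVP: at ωB97M-V/def2-TZVP the order is kept in 69 of these, turned round in none and too close to call in 5; the class's count takes in this pair too. If a further pair of this class is in question, the estimate of the gap at ωB97M-V/def2-TZVP is the gap at B3LYP-D3(BJ)/def2-SVP, to within 0.3 kcal/mol in eight cases of ten; a barrier by itself moves by 2.7 kcal/mol in the median, at least twice as far as a gap (0.2 kcal/mol); what is counted is what the change of level does to a pair's gap, not the error of either level. This pair's gap moves by 0.7 kcal/mol, beyond the allowance of 0.3 kcal/mol; the order of the two is too close to call at B3LYP-D3(BJ)/def2-SVP and called at ωB97M-V/def2-TZVP, with the (methoxycarbonyl)methyl member the lower.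

How often such an estimate holds was counted on some computed cases of the class; for further cases it may hold less often.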